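A: All four paths share one set of bond changes, drawn in `CO[C:6]([O:1][C@@H:3](C(C)=O)[CH:4]=[CH2:8])=[CH2:5]>>CO[C:6](=[O:1])[CH2:5][CH2:8]/[CH:4]=[CH:3]/C(C)=O`. C5-C8 forms and O1-C3 breaks. C6-O1 rises to a double bond and C3-C4 rises to a double bond, while C5-C6 drops to a single bond and C4-C8 drops to a single bond.

B: And the atoms that take part?

A: O1, C3, C4, C8, C5 and C6 form a ring of six atoms at each transition state, with the acetyl carbonyl group s-cis to the forming C3-C4 double bond in all four. C3 carries the acetyl group, C6 the methoxy group.

B: Do all four start from one structure?

A: From two mirror-image forms. The boat E-alkene and chair Z-alkene paths start from `C=C[C@@H](OC(=C)OC)C(C)=O`, the chair E-alkene and boat Z-alkene paths from `C=C[C@H](OC(=C)OC)C(C)=O`. The hand drawn is arbitrary, as either enantiomer can take any of these paths.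

B: Then the fork lies in the names, with the bonds the same?

A: Yes. The ring at the transition state is a chair or a boat, and the product carries an E-alkene, `COC(=O)CC/C=C/C(C)=O`, or a Z-alkene, `COC(=O)CC/C=C\C(C)=O`.

B: What is open, then: what does each transition state look like, how high is each barrier, and what tells the transition states apart?

A: Take the four in turn, with the boat E-alkene path at the start. Charges are IAO charges and bond orders are Wiberg bond orders in the IAO basis, at B3LYP-D3(BJ)/def2-SVP. On average the two forming and breaking bonds stand at 33% of their change in bond order at the transition state of the boat E-alkene path.

B: Which of the two bonds has moved on further?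

A: O1-C3 is further along than C5-C8 at the transition state of the boat E-alkene path.

B: And its barrier?

A: Energies are given in electronic energy at ωB97M-V/def2-TZVP//B3LYP-D3(BJ)/def2-SVP in the gas phase, unless something else is named, and a barrier is counted from the reactant at its lowest located minimum. The calculation has a 26.1 kcal/mol barrier in electronic energy above the reactant at its lowest located minimum at ωB97M-V/def2-TZVP//B3LYP-D3(BJ)/def2-SVP in the gas phase on the boat E-alkene path.

B: The chair Z-alkene path next.

A: On average the two forming and breaking bonds stand at 32% of their change in bond order at the transition state of the chair Z-alkene path, and at the transition state of the chair Z-alkene path, C5-C8 is less advanced than O1-C3. Next comes a 26.9 kcal/mol barrier in electronic energy above the reactant at its lowest located minimum at ωB97M-V/def2-TZVP//B3LYP-D3(BJ)/def2-SVP in the gas phase on the chair Z-alkene path.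

B: The chair E-alkene path?

A: On average the two forming and breaking bonds stand at 33% of their change in bond order at the transition state of the chair E-alkene path, and O1-C3 is further along than C5-C8 at the transition state of the chair E-alkene path. Then there is a 24.8 kcal/mol barrier in electronic energy above the reactant at its lowest located minimum at ωB97M-V/def2-TZVP//B3LYP-D3(BJ)/def2-SVP in the gas phase on the chair E-alkene path.

B: And the boat Z-alkene path?

A: On average the two forming and breaking bonds stand at 33% of their change in bond order at the transition state of the boat Z-alkene path, and O1-C3 is further along than C5-C8 at the transition state of the boat Z-alkene path. Here the calculation shows a 27.9 kcal/mol barrier in electronic energy above the reactant at its lowest located minimum at ωB97M-V/def2-TZVP//B3LYP-D3(BJ)/def2-SVP in the gas phase on the boat Z-alkene path.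

B: Set them side by side. What of chair against boat with the E-alkene?

A: The chair E-alkene path is favoured over the boat E-alkene path, of the paths computed, and going from the chair E-alkene path to the boat E-alkene path raises the barrier in electronic energy above the reactant at its lowest located minimum at ωB97M-V/def2-TZVP//B3LYP-D3(BJ)/def2-SVP in the gas phase by 1.3 kcal/mol, from 24.8 kcal/mol to 26.1 kcal/mol.

B: The chair E-alkene path against the boat Z-alkene path?

A: The barrier in electronic energy above the reactant at its lowest located minimum at ωB97M-V/def2-TZVP//B3LYP-D3(BJ)/def2-SVP in the gas phase on the chair E-alkene path, 24.8 kcal/mol, is lower than that on the boat Z-alkene path, 27.9 kcal/mol.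

B: And the remaining pairs?

A: The barrier in electronic energy above the reactant at its lowest located minimum at ωB97M-V/def2-TZVP//B3LYP-D3(BJ)/def2-SVP in the gas phase on the chair Z-alkene path, 26.9 kcal/mol, and that on the boat E-alkene path, 26.1 kcal/mol, are about the same. Likewise, the barrier in electronic energy above the reactant at its lowest located minimum at ωB97M-V/def2-TZVP//B3LYP-D3(BJ)/def2-SVP in the gas phase on the boat Z-alkene path, 27.9 kcal/mol, and that on the chair Z-alkene path, 26.9 kcal/mol, are about the same. The series as a whole has a range of 3.1 kcal/mol between the lowest and the highest value of the barrier in electronic energy above the reactant at its lowest located minimum at ωB97M-V/def2-TZVP//B3LYP-D3(BJ)/def2-SVP in the gas phase in the series.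

B: What do the two sides of each path differ by?

A: For the E-alkene product the calculation comes to a reaction energy on the chair E-alkene path of -38.2 kcal/mol in electronic energy between the separate, relaxed molecules of the two sides at ωB97M-V/def2-TZVP//B3LYP-D3(BJ)/def2-SVP in the gas phase. Beside it stands a reaction energy on the boat E-alkene path of -38.2 kcal/mol in electronic energy between the separate, relaxed molecules of the two sides at ωB97M-V/def2-TZVP//B3LYP-D3(BJ)/def2-SVP in the gas phase. For the Z-alkene product there is a reaction energy on the chair Z-alkene path of -36.7 kcal/mol in electronic energy between the separate, relaxed molecules of the two sides at ωB97M-V/def2-TZVP//B3LYP-D3(BJ)/def2-SVP in the gas phase. Beside that stands a reaction energy on the boat Z-alkene path of -37.7 kcal/mol in electronic energy between the separate, relaxed molecules of the two sides at ωB97M-V/def2-TZVP//B3LYP-D3(BJ)/def2-SVP in the gas phase. The gap between the reaction energies of the Z-alkene paths can only come from the conformers computed.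

B: Now the transition states themselves. How evenly do the two bonds change across the four?

A: In rising order of the synchronicity at the transition state: the boat E-alkene path, 0.49, and the boat Z-alkene path, 0.50, about the same; the chair E-alkene path, 0.58, and the chair Z-alkene path, 0.61, about the same.

B: What charge does O1 carry in the two E-alkene paths?

A: The optimised structures have a charge of -0.44 e on O1 at the transition state of the chair E-alkene path and a charge of -0.45 e on O1 at the transition state of the boat E-alkene path.

B: And where on the path does the transition state stand?

A: The transition state is early in all four paths.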